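The bonds to be made and broken stand in the labelled reaction `c1coc([C:9](=[O:7])[SiH3:1])n1>>c1coc([C:9][O:7][SiH3:1])n1`: Si1-O7 is made and Si1-C9 is broken. The step drawn here, read from left to right, is a 1,2-shift of silicon from carbon to oxygen in an acylsilane. A further change lies in C9-O7, which drops to a single bond. The reactant is a neutral molecule with no formal charge on any atom. Its C9 is a carbonyl carbon with three neighbours: O7, joined by a double bond; Si1, joined by a single bond; and a carbon of a five-membered ring. That ring is an oxazole, made up of three carbons, one oxygen and one nitrogen. The ring carbon attached to C9 stands between the ring oxygen and the ring nitrogen. The two remaining ring carbons are adjacent and each carries one hydrogen; one of them is bonded to the ring oxygen, the other to the ring nitrogen. Si1 carries three hydrogens, and C9 is its fourth neighbour. O7 is terminal, with C9 as its sole neighbour. The ring takes part in none of the bonds that change, and the three hydrogens stay on Si1. In the product, the new Si1-O7 bond makes O7 a bridge between Si1 and C9. C9 now bears just two neighbours, O7 and the ring carbon, and carries no hydrogen: it is a carbene carbon, drawn neutral. The two structures are isomers, built from the same atoms. On geometries from B3LYP-D3(BJ)/def2-SVP throughout: electronic energies in the gas phase, with barriers from the reactant at its lowest located minimum. This step's barrier is 39.4 kcal/mol at B3LYP-D3(BJ)/def2-SVP and 33.5 kcal/mol at ωB97M-V/def2-TZVP: it moves by -5.9 kcal/mol. Among the 81 steps of its class computed alike the median move is -7.1 kcal/mol; between -7.7 kcal/mol and -6.7 kcal/mol lie eight of ten: this step lies over the upper end of that span. A next step of this class computed alike: its barrier at B3LYP-D3(BJ)/def2-SVP plus the class's median, give or take 0.6 kcal/mol, is what to expect at ωB97M-V/def2-TZVP: it held in eight of ten or more of these steps. For this step the sum did not come within the allowance: 32.3 kcal/mol, 1.2 kcal/mol from its barrier at ωB97M-V/def2-TZVP; without the median added the miss is 5.9 kcal/mol; this step is one of the 81 steps counted.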